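The question: how high is the barrier of the step `C[C:9](C)([CH2:1]C#N)[N+:3](=[O:7])[O-:4]>>C[C:9](C)=[CH:1]C#N.[N:3](=[O:7])[OH:4]` at each level of theory applied to its saddle point, and what shift does each level bring relative to the level of the geometry?

Three bonds are made or broken as drawn: H1-O4 forms, H1-C1 breaks and C9-N3 breaks. H1 is bonded to C1, the carbon that carries the cyano group. O4 is the oxygen drawn with a negative charge on N3, and N3 stands on C9, which also carries two methyl groups. C1 and C9 are neighbours, and C1-C9 rises to a double bond. The left side therefore gives `CC(C)=CC#N` and `O=NO`.

The step drawn here, read from left to right, is a five-centre loss of nitrous acid from a nitroalkane.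

The saddle point and the minima on both sides were optimised at B3LYP-D3(BJ)/def2-SVP in gas phase, and every other level is a single point on those geometries. Two questions are open. What shift does each other level bring to the barrier? How high is the barrier at each level?

Unless the sentence names something else, read every energy as electronic energy at B3LYP-D3(BJ)/def2-SVP in the gas phase and every barrier as measured from the reactant at its lowest located minimum.

Start with the move to another basis set: set against B3LYP-D3(BJ)/def2-SVP, B3LYP-D3(BJ)/def2-TZVP//B3LYP-D3(BJ)/def2-SVP moves the barrier, counted from the reactant at its lowest located minimum, by 0.7 kcal/mol: the two values count as about the same; both barriers are in electronic energy in the gas phase. Now a new functional and a new basis set come in at once: set against B3LYP-D3(BJ)/def2-SVP, M06-2X/6-311+G(d,p)//B3LYP-D3(BJ)/def2-SVP raises the barrier, counted from the reactant at its lowest located minimum, by 5.1 kcal/mol; both barriers are in electronic energy in the gas phase. Another basis set comes next: set against B3LYP-D3(BJ)/def2-SVP, M06-2X/def2-TZVP//B3LYP-D3(BJ)/def2-SVP raises the barrier, counted from the reactant at its lowest located minimum, by 5.1 kcal/mol; both barriers are in electronic energy in the gas phase. The last level keeps the basis set of the geometry's own level: set against B3LYP-D3(BJ)/def2-SVP, ωB97X-D/def2-SVP//B3LYP-D3(BJ)/def2-SVP raises the barrier, counted from the reactant at its lowest located minimum, by 5.0 kcal/mol; both barriers are in electronic energy in the gas phase.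

Now the barriers themselves, in the same order of levels and headed by the geometry's own level: with the saddle point and the minima on both sides kept as optimised at B3LYP-D3(BJ)/def2-SVP, the barrier in electronic energy above the reactant at its lowest located minimum in the gas phase comes to 38.0 kcal/mol at B3LYP-D3(BJ)/def2-SVP, 37.3 kcal/mol at B3LYP-D3(BJ)/def2-TZVP, 43.1 kcal/mol at M06-2X/6-311+G(d,p), 43.1 kcal/mol at M06-2X/def2-TZVP and 43.0 kcal/mol at ωB97X-D/def2-SVP.

What remains is the energy of the two sides of the step. The calculation arrives at a reaction energy that comes to 20.5 kcal/mol between the separate, relaxed molecules of the two sides, in electronic energy at B3LYP-D3(BJ)/def2-SVP in the gas phase. Next stands a reaction energy that comes to 14.3 kcal/mol between the separate, relaxed molecules of the two sides, in electronic energy at B3LYP-D3(BJ)/def2-TZVP//B3LYP-D3(BJ)/def2-SVP in the gas phase. The two following levels have a reaction energy that comes to 19.0 kcal/mol between the separate, relaxed molecules of the two sides, in electronic energy at M06-2X/6-311+G(d,p)//B3LYP-D3(BJ)/def2-SVP in the gas phase and a reaction energy that comes to 17.3 kcal/mol between the separate, relaxed molecules of the two sides, in electronic energy at M06-2X/def2-TZVP//B3LYP-D3(BJ)/def2-SVP in the gas phase. The last level has a reaction energy that comes to 23.5 kcal/mol between the separate, relaxed molecules of the two sides, in electronic energy at ωB97X-D/def2-SVP//B3LYP-D3(BJ)/def2-SVP in the gas phase.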